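Notes to self on `C[C:3](C[CH:6](O)[CH:1]=[CH2:7])=[O:9]>>C[C:3]1([OH:9])C[CH:6]1O.[CH:7]#[CH:1]`. Reading the reactant `[CH2:7]=[CH:1][CH:6](O)C[C:3](C)=[O:9]` as drawn. C3 is the ketone carbon: it carries a methyl group, the oxygen O9 and a methylene group. That methylene links C3 to C6. C6 is the carbinol carbon, with its own hydroxyl group, and it is bonded to C1 of the vinyl group. C7 is the terminal vinyl carbon and H7 is one of its hydrogens.

What has to happen, from the drawn structures: C6-C3 forms, which closes a three-membered ring out of C3, the methylene carbon and C6. O9-H7 forms, giving a hydroxyl group on C3. C6-C1 breaks and C7-H7 breaks, so the two vinyl carbons leave as `[CH:7]#[CH:1]`. The other product is `C[C:3]1([OH:9])C[CH:6]1O`. C3-O9 drops to a single bond. The reacting atoms C3, O9, H7, C7, C1 and C6 form a ring of six in the transition state.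

Now the expectations from structure alone. The forecaster reasoned that everything made here is costly: a three-membered ring, a triple bond, and a carbonyl group given up for an alcohol. It reasoned that a vinylic hydrogen is tightly bound and that the ketone oxygen is a weak base, so the hydrogen transfer should be expensive. The forecaster thought the hydroxyl group on C6 would give no help. A barrier above that of ordinary pericyclic steps was expected, with a transition state that should be late. For the hydrogen, the forecaster argued that the strong vinylic bond would have to stretch before O9 takes hold of H7. The forecaster assumed that the carbon skeleton would reorganize first and that the hydrogen transfer would finish afterwards, so the path was expected to run in two stages through its one transition state.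

Conventions before any number: the level is B3LYP-D3(BJ)/def2-SVP in the gas phase and the energies are given in electronic energy, unless something else is named; a barrier is counted from the minimum at the reactant end of the path. Also, bond orders are Wiberg bond orders in the IAO basis and charges are IAO charges.

Walking along the path. The place to look is the middle of the stretch, where H7 sits between C7 and O9, with both carbon-carbon distances at C6 worth checking. The calculation gives this situation: at 51% of the stretch of the path in which the bonds change the electronic energy at B3LYP-D3(BJ)/def2-SVP in the gas phase is 94.9 kcal/mol above the minimum at the reactant end of the path, with C6-C3 at 1.93 Å (bond order 0.34), O9-H7 at 1.31 Å (0.31), C6-C1 at 2.27 Å (0.45), C7-H7 at 1.27 Å (0.57).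

Where is the top? According to the calculation, the transition state lies at 57% of the stretch of the path in which the bonds change. On the position: the blind forecast that the transition state would be late holds: judged by how far the bond changes have come, the transition state is late.

How high is it? The calculation gives a barrier of 98.5 kcal/mol in electronic energy above the minimum at the reactant end of the path at B3LYP-D3(BJ)/def2-SVP in the gas phase. Single-point energies on the same geometry give a barrier of 102.0 kcal/mol in electronic energy above the minimum at the reactant end of the path at ωB97M-V/def2-TZVP//B3LYP-D3(BJ)/def2-SVP in the gas phase. On the height: the blind forecast of 68.0 kcal/mol for the barrier in electronic energy above the minimum at the reactant end of the path at B3LYP-D3(BJ)/def2-SVP in the gas phase came out 30.5 kcal/mol too low.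

Next question: do the two bonds to H7 change one after the other? At the top, the calculation finds that at the transition state, C7-H7 and O9-H7 are about equally far along. On the sequence: the blind forecast that C7-H7 would change before O9-H7 along the path stays open: the calculation does not settle it. On the shape of the path: the forecast that the path would run in two stages does not hold: the path has a single stage.

What remains is the product end, where the thing to check is the new ring bond, the new hydroxyl group on C3, and the distance of the two-carbon fragment from C6 and H7. There the calculation shows that at 99% of the stretch of the path in which the bonds change the electronic energy at B3LYP-D3(BJ)/def2-SVP in the gas phase is 78.1 kcal/mol above the minimum at the reactant end of the path, with C6-C3 at 1.60 Å (bond order 0.85), O9-H7 at 0.97 Å (0.81), C6-C1 at 2.57 Å (0.03), C7-H7 at 1.88 Å (0.05).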